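`COc1ccc([C:5]2=[CH:8][C:9](=[O:10])[C:7](=[O:3])[O:2]2)cc1>>COc1ccc([C:5]([CH:8]=[C:9]=[O:10])=[O:2])cc1.[C-:7]#[O+:3]`

`CC(=O)N(C)[C:5]1=[CH:8][C:9](=[O:10])[C:7](=[O:3])[O:2]1>>CC(=O)N(C)[C:5]([CH:8]=[C:9]=[O:10])=[O:2].[C-:7]#[O+:3]`

The two reactions shown share their class: either one, taken from left to right as drawn, is a loss of carbon monoxide from a furan-2,3-dione to an alpha-oxoketene.

The same five-membered ring stands on the left-hand side of the 4-methoxyphenyl member and of the acetyl(methyl)amino member. Going round it, a chemist reads O2, C5, C8, C9 and C7, and the bond from C7 back to O2 closes the ring. C5 and C8 share a carbon-carbon double bond, while C9 carries the carbonyl oxygen O10 and C7 the carbonyl oxygen O3. Each left-hand side is this one molecule. Each right-hand side is two molecules: carbon monoxide, made up of C7 and O3, and an open chain. In that chain, C5 carries O2 as a carbonyl oxygen, and C8 links C5 to the ketene end, C9, which carries O10.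

On the right-hand side, O2-C7 and C7-C9 are gone. No pair of atoms is bonded there that was unbonded on the left-hand side. Among the pairs joined on both sides, O2-C5 rises to a double bond, C9-C8 rises to a double bond, and C8-C5 drops to a single bond. C7-O3 is drawn double on the left-hand side and triple on the right-hand side.

The one group that is changed sits on C5: a 4-methoxyphenyl group, joined through a ring carbon, in the 4-methoxyphenyl member, and an acetyl(methyl)amino group, joined through its nitrogen, in the acetyl(methyl)amino member. It stands on that atom on both sides, and C5 is itself an atom whose bonds change. On the left-hand side, C5 is a ring atom bonded to O2 and C8. On the right-hand side, it is the carbonyl carbon of the chain.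

Only the medium changes; the reaction energies stay electronic and at B3LYP-D3(BJ)/def2-SVP; a reaction energy is, for both members, the difference between the separate, relaxed molecules of the two sides, left-hand side subtracted from right-hand side; the four numbers rest on the structures optimised in the gas phase; two reaction energies within 1.0 kcal/mol of each other are too close to call; otherwise the more negative one is named as the lower.

In the gas phase the 4-methoxyphenyl member shows a reaction energy of 23.5 kcal/mol, the acetyl(methyl)amino member one of 15.4 kcal/mol: a difference of 8.1 kcal/mol, and the acetyl(methyl)amino member lies lower.

The 4-methoxyphenyl member has a reaction energy of 25.2 kcal/mol in a conductor-like polarizable continuum model of acetonitrile, the acetyl(methyl)amino member one of 18.2 kcal/mol; the difference comes to 7.0 kcal/mol, and the lower value belongs to the acetyl(methyl)amino member.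

The difference, the acetyl(methyl)amino member's reaction energy less the 4-methoxyphenyl member's, is what a formal exchange would cost or give: the acetyl(methyl)amino member's reaction forwards together with the 4-methoxyphenyl member's backwards.

The step from the gas phase to the conductor-like model of acetonitrile changes the reaction energy of the 4-methoxyphenyl member by +1.7 kcal/mol and that of the acetyl(methyl)amino member by +2.8 kcal/mol; that takes the difference from -8.1 kcal/mol to -7.0 kcal/mol: a change of 1.1 kcal/mol.

In this class, where 341 pairs of 235 reactions are counted, this change of medium shifts a reaction energy by 1.7 kcal/mol and the difference within a pair by 0.4 kcal/mol, median sizes; in eight pairs out of ten the difference changes by at most 1.0 kcal/mol; for the 196 pairs that can be ranked in the gas phase, the ranking in the conductor-like model of acetonitrile is the same in 185, reversed in 1 and too close to call in 10; that count includes this pair.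

If the pair is a new one of this class, the difference in the gas phase is kept as the estimate in the conductor-like model of acetonitrile, with 1.0 kcal/mol either way covering eight cases out of ten; in 185 of the 196 ranked pairs the lower member stays the same; single reaction energies are shifted at least twice as much, 1.7 kcal/mol against 0.4 kcal/mol in the median; the accuracy of the continuum model is not what these counts test.

Held against that rule, this pair's difference changes by 1.1 kcal/mol, outside the rule's 1.0 kcal/mol; in the gas phase as in the conductor-like model of acetonitrile, the lower reaction energy belongs to the acetyl(methyl)amino member.

How often such an estimate holds was counted on some computed cases of the class; for further cases it may hold less often.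

The gas-phase reaction energies are better taken from ωB97M-V/def2-TZVP, which on the same geometries gives +15.1 kcal/mol for the 4-methoxyphenyl member and +8.3 kcal/mol for the acetyl(methyl)amino member.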